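`CCC[C:2](=[CH2:5])/[CH:1]=[CH:4]\[CH:9]=[CH:10]/[CH3:7]`

The reactant `C=C(CCC)/[CH:1]=[CH:4]\[CH:9]=[CH:10]/[CH3:7]` carries a methyl group, C7, on C10 at one end of its conjugated chain. The other end is a methylene, C5, on C2, and C2 also bears the propyl group. C1 stands next to C2 and holds one hydrogen. Two rival paths start from this one structure, and both take H7 off C7.

The one-five hydrogen shift to Z-alkene path is drawn as `C=C(CCC)/[CH:1]=[CH:4]\[CH:9]=[CH:10]/[CH3:7]>>C=C(CCC)[CH2:1]/[CH:4]=[CH:9]\[CH:10]=[CH2:7]`. In it H7-C7 breaks and H7-C1 forms. C7-C10 rises to a double bond, C9-C4 rises to a double bond, C10-C9 drops to a single bond and C4-C1 drops to a single bond. The product, `[CH2:7]=[CH:10]/[CH:9]=[CH:4]\[CH2:1]C(=C)CCC`, keeps the methylene at C5 and has C1 as a saturated carbon between C2 and C4.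

The one-seven hydrogen shift to EZ-alkenes path is drawn as `CCC[C:2](=[CH2:5])/[CH:1]=[CH:4]\[CH:9]=[CH:10]/[CH3:7]>>CCC/[C:2]([CH3:5])=[CH:1]/[CH:4]=[CH:9]\[CH:10]=[CH2:7]`. Here H7-C7 breaks and H7-C5 forms. C7-C10 rises to a double bond, C9-C4 rises to a double bond, C1-C2 rises to a double bond, C10-C9 drops to a single bond, C4-C1 drops to a single bond and C2-C5 drops to a single bond. The product is `[CH2:7]=[CH:10]/[CH:9]=[CH:4]\[CH:1]=[C:2](/[CH3:5])CCC`, in which C5 is now a methyl group on C2.

From these structures the forecaster reasoned that the loop reaching C1 would be tight, with a bent carbon-hydrogen-carbon angle at H7 and a distorted pi system. It reasoned that the loop reaching C5 would be roomier, and that H7 could sit more nearly in line between C7 and C5. The forecaster also expected that the product of the shift to C5 would keep the whole chain conjugated, whereas the other product would be split into two pieces. The forecaster expected that the path to C5 would have the lower barrier, and it guessed a figure for the gap.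

Energies are given in electronic energy at ωB97M-V/def2-TZVP//B3LYP-D3(BJ)/def2-SVP in the gas phase and a barrier is counted from the reactant at its lowest located minimum, unless something else is named. As to direction, the blind forecast that the one-seven hydrogen shift to EZ-alkenes path would have the lower barrier holds: the barrier in electronic energy above the reactant at its lowest located minimum at ωB97M-V/def2-TZVP//B3LYP-D3(BJ)/def2-SVP in the gas phase on the one-seven hydrogen shift to EZ-alkenes path, 25.4 kcal/mol, is lower than that on the one-five hydrogen shift to Z-alkene path, 39.3 kcal/mol. The blind forecast of 9.0 kcal/mol for the gap by which the one-seven hydrogen shift to EZ-alkenes path would lie below the other, both barriers taken in electronic energy above the reactant at its lowest located minimum at ωB97M-V/def2-TZVP//B3LYP-D3(BJ)/def2-SVP in the gas phase, came out 4.9 kcal/mol too small.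

On these barriers, the one-seven hydrogen shift to EZ-alkenes path is favoured over the one-five hydrogen shift to Z-alkene path, of the paths computed, and the barrier in electronic energy above the reactant at its lowest located minimum at ωB97M-V/def2-TZVP//B3LYP-D3(BJ)/def2-SVP in the gas phase of the one-seven hydrogen shift to EZ-alkenes path lies 13.9 kcal/mol below that of the one-five hydrogen shift to Z-alkene path.

For the bonding at the transition states, by bond order is meant the Wiberg bond order in the IAO basis, by charge the IAO charge, at B3LYP-D3(BJ)/def2-SVP. The transition state is central in both paths. Along the moving hydrogen, H7-C7 and H7-C1 are about equally far along at the transition state of the one-five hydrogen shift to Z-alkene path, and at the transition state of the one-seven hydrogen shift to EZ-alkenes path, H7-C7 and H7-C5 are about equally far along. The two paths are about the same in the mean share of their change in bond order that the two forming and breaking bonds have made, the charge on C7 and the synchronicity, all at the transition state.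

The receiving atoms differ: C1 on one path, C5 on the other. The charges can be read on each. The path to C1 carries a charge of 0.14 e on H7 at the transition state of the one-five hydrogen shift to Z-alkene path and a charge of -0.21 e on C1. The path to C5 carries a charge of 0.16 e on H7 at the transition state of the one-seven hydrogen shift to EZ-alkenes path and a charge of -0.34 e on C5.

Turning to the products, the reaction energy in electronic energy between the reactant and the product, each at its lowest located minimum at ωB97M-V/def2-TZVP//B3LYP-D3(BJ)/def2-SVP in the gas phase on the one-five hydrogen shift to Z-alkene path, 1.1 kcal/mol, is higher than that on the one-seven hydrogen shift to EZ-alkenes path, -3.8 kcal/mol. A second reading of the barriers comes from the method behind the geometries, and there the barrier in electronic energy above the reactant at its lowest located minimum at B3LYP-D3(BJ)/def2-SVP in the gas phase on the one-seven hydrogen shift to EZ-alkenes path, 19.6 kcal/mol, is lower than that on the one-five hydrogen shift to Z-alkene path, 37.8 kcal/mol.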